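Bonds in play in `O=[c:2]1[o:4][n:6][c:3](-[c:8]2ccoc2)[o:7]1>>O=[C:2]=[O:4].c1c[c:8]([N:6]=[C:3]=[O:7])co1`: C8-N6 is new, and C8-C3, N6-O4 and C2-O7 are gone. As drawn, from left to right, this step is a loss of carbon dioxide from a dioxazolone to an isocyanate (the Lossen type).

Left side, one molecule: a five-membered ring running C2, O4, N6, C3, O7 and back to C2. C2 sits between the two ring oxygens and also carries a carbonyl oxygen with no label. N6 has no substituent; its ring neighbours are O4 and C3. C3 carries a furan ring, attached through C8, a furan carbon with no hydrogen and no bond to the furan oxygen.

Right side, two molecules. One is carbon dioxide, made of C2, O4 and the unlabelled oxygen; O4-C2 rises to a double bond there. The other is the isocyanate: C8 passes from C3 to N6, which puts the nitrogen directly on the furan ring. C3 stays bonded to N6, and C3-O7 rises to a double bond, leaving O7 as the terminal oxygen. The two ring oxygens part company, O4 into carbon dioxide and O7 into the isocyanate.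

The comparison is of electronic energies in the gas phase; a reaction energy is the difference between the separate, relaxed molecules of the two sides; the geometries come from B3LYP-D3(BJ)/def2-SVP and stay the same at both levels. This step's reaction energy is -36.7 kcal/mol at M06-2X/def2-TZVP and -35.1 kcal/mol at ωB97M-V/def2-TZVP; that is a shift of +1.6 kcal/mol. In this class, with 256 steps counted, the same change of level shifts the reaction energy by +1.6 kcal/mol in the median, by +1.4 kcal/mol to +1.9 kcal/mol in eight of ten; this step, one of those counted, lies inside that span. On a further step of the class, the reaction energy at ωB97M-V/def2-TZVP is estimated as the one at M06-2X/def2-TZVP plus 1.6 kcal/mol, allowing 0.3 kcal/mol, that span's farthest reach from its median; that margin is on the change of level alone. On this step -36.7 kcal/mol plus 1.6 kcal/mol gives -35.1 kcal/mol, which is the value computed at ωB97M-V/def2-TZVP to the tenth.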